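What can be said of this molecule from the drawing alone? The reactant `C/C=[C:2]1\[O:7][N:6]=[CH:4]1` is a ring of four atoms: C2, O7, N6 and C4. C2 carries an exocyclic double bond to a carbon that bears a methyl group. C4 bears a hydrogen and is drawn with a double bond to N6. O7 sits between C2 and N6. The product `CC=[C:2]=[CH:4][N:6]=[O:7]` is an open chain, so the ring must have opened.

Which bonds have to change? C2-O7 breaks. C4-C2 rises to a double bond, C4-N6 drops to a single bond, and N6-O7 rises to a double bond. In the product C2 holds two double bonds in a row, and the chain ends in a nitrogen-oxygen double bond.

What would one say of this with no number at hand? The forecaster reasoned that the opening belongs to the family of four-electron electrocyclic openings of small rings. It reasoned that the ring would have to twist for the breaking bond to overlap with the developing pi system, and that this twist should cost energy. The forecaster thought that the nitrogen-oxygen linkage would make the ring polarizable and that the exocyclic double bond would prepare C2 for cumulation, so it expected a barrier under that of a bare oxete. The forecaster argued that the bond should stretch and the ring should twist ahead of the new pi bonds, so it expected a transition state near the middle of the coordinate. It pictured cleavage and electron shift as a single motion, which should mean one stage.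

Now the path itself. What has to be fixed ahead of any number? For the energies, unless something else is named, an energy here is an electronic energy at B3LYP-D3(BJ)/def2-SVP in the gas phase, and a barrier is counted from the minimum at the reactant end of the path. For the bonds, bond orders are Wiberg bond orders in the IAO basis and charges are IAO charges.

Where does the carbon-oxygen bond stand near the reactant end? In the calculation, 5% into the stretch of the path in which the bonds change, the electronic energy at B3LYP-D3(BJ)/def2-SVP in the gas phase stands at 10.0 kcal/mol above the minimum at the reactant end of the path; C2-O7 is 1.54 Å long (bond order 0.93).

The next thing to know is the position of the top of the profile. Along the computed path, the transition state lies at 65% of the stretch of the path in which the bonds change. How high is it? The saddle point corresponds to a barrier in electronic energy above the minimum at the reactant end of the path at B3LYP-D3(BJ)/def2-SVP in the gas phase that comes to 38.9 kcal/mol. A second treatment of the same geometries yields a barrier in electronic energy above the minimum at the reactant end of the path at ωB97M-V/def2-TZVP//B3LYP-D3(BJ)/def2-SVP in the gas phase that comes to 43.0 kcal/mol. On the height: the blind forecast of 25.0 kcal/mol for the barrier in electronic energy above the minimum at the reactant end of the path at B3LYP-D3(BJ)/def2-SVP in the gas phase lies 13.9 kcal/mol under the calculated value.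

What is left of the ring bond near the product end? There, 95% into the stretch of the path in which the bonds change, the electronic energy at B3LYP-D3(BJ)/def2-SVP in the gas phase stands at 30.0 kcal/mol above the minimum at the reactant end of the path; C2-O7 is 2.29 Å long (bond order 0.16).

Two questions remain, and each has its answer. As to the place of the saddle point, the blind forecast that the transition state would be central holds: judged by how far the bond changes have come, the transition state is central. The forecast that the path would run in one stage holds: along the path the bonds change in one stage.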